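`CCOc1cccc[n:1]1.C[CH:8](C)[Br:2]`

Two bonds are our business on this board: N1-C8 has to form and C8-Br2 has to break. We write the step as drawn, with labels on the reacting atoms: `CCOc1cccc[n:1]1.C[CH:8](C)[Br:2]>>CCOc1cccc[n+:1]1[CH:8](C)C.[Br-:2]`. The step drawn here, read from left to right, is a Menshutkin-type alkylation of an azine at nitrogen by an alkyl halide.

Let us take the partners slowly, one at a time. In `CCOc1cccc[n:1]1` we have a six-membered ring with one nitrogen, N1, and five carbons, and an ethoxy group stands on the ring carbon next to N1. As drawn, N1 has two ring neighbours and is neutral. In `C[CH:8](C)[Br:2]` the carbon C8 carries two methyl groups, one hydrogen and the bromine Br2. On the right-hand side of the arrow, C8 stands on N1, which now has three neighbours and a formal positive charge. Br2 stands alone there as an anion with a formal negative charge. The overall charge is zero on each side of the arrow. Every other bond stays in place: the ethoxy group stays on its ring carbon, and the two methyl groups stay on C8.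

The drawing leaves three things open: where the transition state lies, how high it stands, and in what order the two bonds change. We need a convention for the numbers. For the energies, barriers are counted from the complex of the two partners; unless something else is named they are given in electronic energy, in a conductor-like polarizable continuum model of acetonitrile, at B3LYP-D3(BJ)/ma-def2-SVP (with p functions on hydrogen); the geometries were optimised in that medium too. For the bonds, the charges are IAO charges and the bond orders are of Wiberg's kind, in the IAO basis.

Where on the path does the transition state lie? The transition state lies at 45% of the stretch of the path in which the bonds change. We look at N1-C8 and C8-Br2 at that place. 45% into the stretch of the path in which the bonds change, the electronic energy at B3LYP-D3(BJ)/ma-def2-SVP (with p functions on hydrogen) in a conductor-like polarizable continuum model of acetonitrile stands at 17.1 kcal/mol above the complex of the two partners; N1-C8 is 2.39 Å long (bond order 0.21), C8-Br2 is 2.67 Å long (0.36). Which of the two bonds has come further there? At the transition state, C8-Br2 is further along than N1-C8.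

How high is the barrier? The calculation gives a barrier in electronic energy above the complex of the two partners at B3LYP-D3(BJ)/ma-def2-SVP (with p functions on hydrogen) in a conductor-like polarizable continuum model of acetonitrile that comes to 17.1 kcal/mol. Beside it stands a barrier in electronic energy above the complex of the two partners at ωB97M-V/def2-TZVP//B3LYP-D3(BJ)/ma-def2-SVP (with p functions on hydrogen) in a conductor-like polarizable continuum model of acetonitrile that comes to 22.4 kcal/mol.

The path runs in one stage. Do the two bonds change together or one after the other? Along the path N1-C8 lags behind C8-Br2. C8-Br2 is half changed at 38% of the stretch of the path in which the bonds change, and N1-C8 is half changed at 65% of that stretch.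

Now we look again at N1, C8 and Br2. 98% into the stretch of the path in which the bonds change, the electronic energy at B3LYP-D3(BJ)/ma-def2-SVP (with p functions on hydrogen) in a conductor-like polarizable continuum model of acetonitrile stands at 5.8 kcal/mol below the complex of the two partners; N1-C8 is 1.69 Å long (bond order 0.80), C8-Br2 is 3.25 Å long (0.02). The point at 98% of that stretch is not the path's end: its energy stands 13.1 kcal/mol above the minimum at the product end of the path. The calculation finds a reaction energy in electronic energy between the minima at the two ends of the path at B3LYP-D3(BJ)/ma-def2-SVP (with p functions on hydrogen) in a conductor-like polarizable continuum model of acetonitrile that comes to -18.9 kcal/mol.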